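A: Start with what the forecaster had in hand: the structures, the bonds that change, the level, the medium and the question. It had no number of the calculation, so it had to argue from the drawing alone. Here is the step, with labels on the reacting atoms: `CO[C@H:6]1[C:3](=O)[CH:1]=[C:9]1c1ccco1>>CO/[CH:6]=[C:9](\c1ccco1)[CH:1]=[C:3]=O`.

B: What stands on the left side?

A: The reactant holds a four-membered ring. Its ring atoms are C1, C3, C6 and C9. C3 carries the carbonyl oxygen, C6 carries the methoxy group and one hydrogen, and C9 carries the furan ring. C1 and C9 share the ring double bond.

B: And on the right side?

A: An open chain. C3-C6 breaks. C1-C9 drops to a single bond, C9-C6 rises to a double bond, and C3-C1 rises to a double bond, so C3 ends as the middle carbon of the ketene. The methoxy group and the furan ring hold no changing bond.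

A: The step drawn here, read from left to right, is an electrocyclic ring opening of a cyclobutenone to a vinylketene.

B: What did the forecaster make of the methoxy group on C6?

A: The forecaster reasoned that the oxygen lone pair would stabilise the p orbital developing at C6 during the stretch of C3-C6.

B: And the furan ring on C9?

A: The forecaster expected it to extend the conjugation and so lower the transition state relative to the reactant. The forecaster argued that the four-membered ring should supply a driving force of its own.

B: Two substituents, then, and the ring itself. What came of that for the height of the climb?

A: The forecaster concluded that the opening should be comparatively easy, and it guessed one figure for the barrier.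

B: And the look of the transition state?

A: The forecaster judged that the donor on C6 should shift the transition state toward the reactant, but that the shift would stop short of an early one. The forecaster guessed a central transition state, with one value for C3-C6 there.

B: Then let us go through the calculation, energies to begin with.

A: What follows is electronic energy with zero-point energy at ωB97M-V/def2-TZVP on geometries from B3LYP-D3(BJ)/def2-SVP in the gas phase wherever nothing else is named, with each barrier counted from the minimum at the reactant end of the path. The path runs in one stage. The step carries a reaction energy of -0.1 kcal/mol in electronic energy with zero-point energy between the minima at the two ends of the path at ωB97M-V/def2-TZVP//B3LYP-D3(BJ)/def2-SVP in the gas phase.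

B: How high is the climb to the saddle point?

A: With the saddle point and the minima on both sides kept as optimised at B3LYP-D3(BJ)/def2-SVP, the barrier in electronic energy with zero-point energy above the minimum at the reactant end of the path in the gas phase comes to 19.9 kcal/mol at B3LYP-D3(BJ)/def2-SVP, 20.7 kcal/mol at B3LYP/6-31G(d), 20.6 kcal/mol at B3LYP-D3(BJ)/6-31G(d), 24.6 kcal/mol at ωB97X-D/6-311+G(d,p) and 23.9 kcal/mol at ωB97M-V/def2-TZVP. The blind forecast of 23.0 kcal/mol for the barrier in electronic energy with zero-point energy above the minimum at the reactant end of the path at ωB97M-V/def2-TZVP//B3LYP-D3(BJ)/def2-SVP in the gas phase came out 0.9 kcal/mol too low, which counts as a hit.

B: Does a continuum medium move it?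

A: Going from the gas phase to a conductor-like polarizable continuum model of acetonitrile at B3LYP-D3(BJ)/def2-SVP, in electronic energy, raises the barrier, counted from the reactant at its lowest located minimum, by 1.1 kcal/mol. Going from the gas phase to the SMD (solvation model based on density) continuum model of acetonitrile at B3LYP-D3(BJ)/def2-SVP, in electronic energy, raises the barrier, counted from the reactant at its lowest located minimum, by 1.4 kcal/mol. Going from the gas phase to a conductor-like polarizable continuum model of toluene at B3LYP-D3(BJ)/def2-SVP, in electronic energy, moves the barrier, counted from the reactant at its lowest located minimum, by 0.6 kcal/mol, which counts as about the same. Going from the gas phase to the SMD (solvation model based on density) continuum model of toluene at B3LYP-D3(BJ)/def2-SVP, in electronic energy, raises the barrier, counted from the reactant at its lowest located minimum, by 1.1 kcal/mol.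

B: Now the geometry. How long is the breaking bond?

A: The optimised structures have C3-C6 measuring 1.57 Å at the reactant end of the path and C3-C6 measuring 2.11 Å at the transition state. The forecast of 2.12 Å for C3-C6 came out 0.01 Å too long, which counts as a hit.

B: And the other bonds of the ring?

A: Bond orders are Wiberg bond orders in the IAO basis and charges are IAO charges, at B3LYP-D3(BJ)/def2-SVP. The saddle point shows C3-C6 with a bond order of 0.40 at the transition state, C3-C1 with a bond order of 1.37 and C9-C6 with a bond order of 1.24. Beside them stands C1-C9 with a bond order of 1.32.

B: What do the two ends of the breaking bond carry?

A: The calculation assigns a charge of 0.34 e on C3 at the reactant end of the path and a charge of 0.35 e on C3 at the transition state. The other end has a charge of 0.04 e on C6 at the reactant end of the path and a charge of -0.03 e on C6 at the transition state.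

B: How far along is the breaking bond at the saddle point?

A: C3-C6 has made 57% of its change in bond order. The blind forecast that the transition state would be central holds: the transition state is central.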